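`C[BH-:3](C)[O+:8]=[C:1](C)c1ccoc1`

The bonds to be made and broken come straight off the drawing, H3-C1 to make and B3-H3 to break: `C[BH-:3](C)[O+:8]=[C:1](C)c1ccoc1>>C[B:3](C)[O:8][C@H:1](C)c1ccoc1`. The step drawn here, read from left to right, is a hydride shift from boron to carbon in the Lewis adduct of a borane and a carbonyl compound.

Start on the left, with one neutral molecule carrying two formal charges of opposite sign. B3 has four neighbours: two methyl groups, the hydrogen H3 and the oxygen O8. It bears the formal negative charge. O8 bears the formal positive charge, and it is joined to B3 by a single bond and to C1 by a double bond. C1 has three neighbours: O8, a methyl group and a furan ring. That ring has five members, one of them an oxygen of its own, and it is attached through a ring carbon that is one atom removed from the ring oxygen. C1 carries no hydrogen on the left.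

H3 is the one atom that changes partners: it is bonded to B3 on the left and to C1 on the right. The B3-H3 bond breaks and the H3-C1 bond forms in the same step. C1-O8 drops to a single bond. B3-O8 is drawn as a single bond on both sides. The two methyl groups on B3, the methyl group on C1 and the furan ring are drawn the same on both sides, so the two structures are isomers.

What is new on the right is the carbon-hydrogen bond at C1, which now bears the former H3, O8, a methyl group and the furan ring, and is drawn as a stereocentre of one configuration. O8 now has two single bonds, to C1 and B3, B3 has three neighbours, and both formal charges are gone.

Counted from the reactant at its lowest located minimum; in this class one molecule passes through the saddle point; all at B3LYP-D3(BJ)/def2-SVP in the gas phase, the geometries and harmonic frequencies too. The energy that vibrations keep at absolute zero, the zero-point energy, differs between starting point and saddle point: that difference is added. The barrier goes from 13.0 kcal/mol in electronic energy to 12.3 kcal/mol with zero-point energy: by -0.7 kcal/mol. Over 177 counted reactions of the class: a median of -0.9 kcal/mol, -1.2 kcal/mol to -0.7 kcal/mol for four in five. For a further reaction of the class: its electronic barrier less 0.9 kcal/mol, margin 0.3 kcal/mol: enough in at least four of five counted reactions. What the median correction gives here, 12.1 kcal/mol, misses the computed 12.3 kcal/mol by 0.2 kcal/mol: inside the margin.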